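`CO[B:1](OC)[C@@H:3]1[CH:6]=[CH:2][CH:7]=[C:5]1CC#N`

Let me read what is drawn. B1 carries two methoxy groups. B1 sits on the ring carbon C3, which also bears one hydrogen. The ring is five-membered and holds two double bonds as drawn. C5 is the ring neighbour of C3, and C5 carries the cyanomethyl group. C5-C7 is a double bond, and so is C2-C6.

The step I have to run in my head is `CO[B:1](OC)[C@@H:3]1[CH:6]=[CH:2][CH:7]=[C:5]1CC#N>>CO[B:1](OC)[C@:5]1(CC#N)[CH:3]=[CH:6][CH:2]=[CH:7]1`.

As drawn, from left to right, this step is a [1,5]-sigmatropic shift of a boryl group around a cyclopentadiene ring.

So I write down the changes. B1-C5 forms and B1-C3 breaks. In the ring, C3-C6 rises to a double bond and C7-C2 rises to a double bond. C5-C7 drops to a single bond and C2-C6 drops to a single bond.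

What should happen? From the structures one would expect boron to slide across the C3-C5 edge through a bridged arrangement. The forecaster reasoned that the empty p orbital on boron should make this bridging easy. It reasoned that the two methoxy groups should weaken the bridging by donating lone-pair density to boron. The forecaster expected the product to be somewhat less stable than the reactant. The forecaster argued that the symmetric bridge should keep the transition state near the middle of the path. It expected both bonds to change simultaneously in one stage, with no intermediate along the path. The forecaster judged that these factors should set the height of the barrier.

Now the path. For the energies, what follows is electronic energy at B3LYP-D3(BJ)/def2-SVP in the gas phase, with each barrier counted from the minimum at the reactant end of the path, wherever nothing else is named. By bond order is meant the Wiberg bond order in the IAO basis, by charge the IAO charge.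

I keep my eye on boron, on B1-C5 and B1-C3: once 3% of the stretch of the path in which the bonds change lies behind, the electronic energy at B3LYP-D3(BJ)/def2-SVP in the gas phase has come to 6.3 kcal/mol above the minimum at the reactant end of the path; B1-C5 measures 2.32 Å (bond order 0.08), B1-C3 measures 1.62 Å (0.83).

Where does the transition state lie?

The transition state is reached at 51% of the stretch of the path in which the bonds change. The blind forecast that the transition state would be central holds: judged by how far the bond changes have come at the transition state, 51% on average (under 40% early, over 60% late), the transition state is central; the per cent of the stretch says where it lies on the way, which is another measure.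

How high is the top?

The saddle point stands at a barrier of 20.2 kcal/mol in electronic energy above the minimum at the reactant end of the path at ωB97M-V/def2-TZVP//B3LYP-D3(BJ)/def2-SVP in the gas phase. Next comes a barrier of 20.2 kcal/mol in electronic energy above the minimum at the reactant end of the path at B3LYP-D3(BJ)/def2-SVP in the gas phase. The blind forecast of 16.0 kcal/mol for the barrier in electronic energy above the minimum at the reactant end of the path at B3LYP-D3(BJ)/def2-SVP in the gas phase lies 4.2 kcal/mol under the calculated value.

Do B1-C5 and B1-C3 change together or one after the other?

B1-C5 is half changed at 49% of the stretch of the path in which the bonds change, and B1-C3 is half changed at 52% of that stretch. The blind forecast that the two bonds would change together along the path is left without a verdict here.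

On the overall shape of the path, the forecast that the path would run in one stage holds: along the path the bonds change in one stage.

Now boron again, with B1-C5 and B1-C3 in view: once 99% of the stretch of the path in which the bonds change lies behind, the electronic energy at B3LYP-D3(BJ)/def2-SVP in the gas phase has come to 8.5 kcal/mol above the minimum at the reactant end of the path; B1-C5 measures 1.63 Å (bond order 0.81), B1-C3 measures 2.32 Å (0.09).

From the point at 99% of that stretch the energy has 2.1 kcal/mol yet to fall to the minimum at the product end of the path. The calculation gives a 6.4 kcal/mol reaction energy in electronic energy between the minima at the two ends of the path at B3LYP-D3(BJ)/def2-SVP in the gas phase.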